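Start with what sits on the reacting atoms in `[CH:5]#[N+:1][CH2-:6].C[C@@H](Br)[CH:2]=[O:4]>>C[C@@H](Br)[C@H:2]1[CH:5]=[N:1][CH2:6][O:4]1`. As drawn, from left to right, this step is a 1,3-dipolar cycloaddition of a nitrile ylide to a carbonyl group. On the left stand two small molecules. In `[CH:5]#[N+:1][CH2-:6]`, C5 carries one hydrogen and is triple-bonded to N1, which bears the formal positive charge; C6 is a methylene end with the formal negative charge. In `C[C@@H](Br)[CH:2]=[O:4]`, C2 is an aldehyde carbon double-bonded to O4, and next to C2 stands a stereocentre carbon bearing a bromine and a methyl group. On the right stands one molecule, `C[C@@H](Br)[C@H:2]1[CH:5]=[N:1][CH2:6][O:4]1`. It has a five-membered ring and no formal charges. C5-C2 forms, joining the hydrogen-bearing end of the ylide to the aldehyde carbon. C6-O4 forms at the other end of the dipole. C2-O4 drops to a single bond. The triple bond of the ylide appears as a carbon-nitrogen double bond in the product. C2 is drawn as a new stereocentre, right beside the one that bears the bromine. Each reaction energy is the difference between the separate, relaxed molecules of the two sides: what the product side has, less what the reactant side has; the class is one in which two molecules become one; the geometries, the harmonic frequencies and the energies all come from one level, B3LYP-D3(BJ)/def2-SVP in the gas phase; each species counts as an ideal gas at 1 atm, 298.15 K. In electronic energy the reaction energy is -56.8 kcal/mol, in free energy -37.5 kcal/mol: this step's correction comes to +19.3 kcal/mol. The entropy term alone comes to +14.4 kcal/mol: the product is one molecule where two moved and turned freely, and that motion is now vibration; the remaining +4.9 kcal/mol of the correction comes from zero-point energy and thermal enthalpy. Over 22,021 computed steps of every class in which two molecules become one (up to 28 non-hydrogen atoms), the corrections have their median at +18.1 kcal/mol; +16.1 kcal/mol to +19.7 kcal/mol holds four in five; a step of an unknown class can go by this: add 18.1 kcal/mol to its electronic reaction energy, give or take 2.0 kcal/mol. The margin is too narrow for some kinds of joining, though, whose correction is only about 15 kcal/mol. Narrowed to this class (51 counted steps) the median correction is +19.9 kcal/mol and four in five fall between +18.4 kcal/mol and +20.6 kcal/mol; this step's own correction lies inside that range. The reaction energy in free energy of a further step of this class is estimated by its electronic reaction energy plus 19.9 kcal/mol, the margin being 1.5 kcal/mol (how far that range reaches from its median); such a margin covers the correction alone and says nothing of how accurate either reaction energy is. This step by the coarser rule: -38.7 kcal/mol, against -37.5 kcal/mol from the calculation, a gap of 1.2 kcal/mol, inside that rule's margin of 2.0 kcal/mol. With the class's median instead, -56.8 kcal/mol plus 19.9 kcal/mol makes -36.9 kcal/mol, 0.6 kcal/mol away from the computed -37.5 kcal/mol, inside the class's margin of 1.5 kcal/mol; the nearer estimate is the class's.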